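I start at the reactant end, with two separate molecules. One is `C/[CH:5]=[N+:4](/C)[O-:2]`. It has a double bond from C5 to N4, a formal positive charge on N4 and a formal negative charge on O2. The other is `NC(=O)[CH:7]=[CH2:8]`. It has a double bond from C7 to C8, and the amide group sits on C7. C8 is the methylene end.

Now the product, `C[C@@H:5]1[N:4](C)[O:2][CH2:8][C@H:7]1C(N)=O`. I read its ring atom by atom: C5, N4, O2, C8, C7, and back to C5. Five atoms, so a five-membered ring has closed. Two bonds form. C5-C7 forms. O2-C8 forms. C5-N4 drops to a single bond. C7-C8 drops to a single bond. The formal charges on N4 and O2 are gone in the product.

At the saddle point the reacting atoms form a ring of five atoms, and the approach is endo.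

I write down what is open. Where on the path does the transition state lie? How high is it? How long are the two new bonds there? Does the path have one stage or several? And where do the atoms stand at the product end?

I fix my terms before I go on: by bond order is meant the Wiberg bond order in the IAO basis, by charge the IAO charge. I need energies too, and what follows is electronic energy at B3LYP-D3(BJ)/def2-SVP in the gas phase wherever nothing else is named, with each barrier counted from the complex of the two partners.

I begin with the shape of the path. In the calculation, the path has a single stage. I take that and move on.

Next I look for the top. Computed along the path, the transition state comes at 52% of the stretch of the path in which the bonds change. As for its character, judged by how far the bond changes have come, the transition state is central.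

Now I go to the molecule close to that place and look at the two gaps, from C5 to C7 and from O2 to C8. 51% into the stretch of the path in which the bonds change, the electronic energy at B3LYP-D3(BJ)/def2-SVP in the gas phase stands at 12.6 kcal/mol above the complex of the two partners; C5-C7 is 2.25 Å long (bond order 0.33), O2-C8 is 1.96 Å long (0.44).

That gives me the height. The climb comes out as a 12.6 kcal/mol barrier in electronic energy above the complex of the two partners at B3LYP-D3(BJ)/def2-SVP in the gas phase. On the same geometry, the second method yields a 15.3 kcal/mol barrier in electronic energy above the complex of the two partners at ωB97M-V/def2-TZVP//B3LYP-D3(BJ)/def2-SVP in the gas phase.

Where does each new bond pass its midpoint? For the carbon-carbon bond, C5-C7 reaches half of its change at 62% of the stretch of the path in which the bonds change. For the carbon-oxygen bond, O2-C8 reaches half of its change at 55% of that stretch.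

What remains is the product end. There I look at the same two distances again, and at the energy against the complex I began from. 99% into the stretch of the path in which the bonds change, the electronic energy at B3LYP-D3(BJ)/def2-SVP in the gas phase stands at 13.3 kcal/mol below the complex of the two partners; C5-C7 is 1.69 Å long (bond order 0.87), O2-C8 is 1.49 Å long (0.91).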